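`CCO[C:2]1=[C:4](F)[C:10](=[O:7])[C:9](=[O:6])[O:1]1>>CCO[C:2]([C:4](F)=[C:10]=[O:7])=[O:1].[C-:9]#[O+:6]`

`Fc1ccc([C:2]2=[C:4](F)[C:10](=[O:7])[C:9](=[O:6])[O:1]2)cc1>>[O+:6]#[C-:9].Fc1ccc([C:2](=[O:1])[C:4](F)=[C:10]=[O:7])cc1`

One class holds both reactions shown: taken from left to right as drawn, either one is a loss of carbon monoxide from a furan-2,3-dione to an alpha-oxoketene.

One change separates the two: the ethoxy member carries an ethoxy group on C2, and the 4-fluorophenyl member carries a 4-fluorophenyl group on that same atom. Left-hand side of each: one molecule with a five-membered ring holding one oxygen. Going round that ring: O1, C2, C4, C10, C9, and back to O1. C4-C2 is the ring's double bond, C4 bears the fluorine, and C10 and C9 bear the carbonyl oxygens O7 and O6. Right-hand side of each: two molecules, carbon monoxide, made of C9 and O6, and the alpha-oxoketene, an open chain with C2 joined through C4 to C10.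

The bond changes are the same in both members. O1-C9 and C9-C10 break, so the ring is open and C9 stands apart with O6. C9-O6 rises to a triple bond. O1-C2 rises to a double bond, which makes O1 a carbonyl oxygen on C2. C4-C2 drops to a single bond. C10-C4 rises to a double bond, and with O7 on C10 this is the ketene end.

The changed group sits directly on C2, an atom whose bonds to O1 and C4 both change. C2 is next to O1, one end of O1-C9, and is bonded to neither C9 nor C10. In the ethoxy member the group is joined to C2 through its oxygen, in the 4-fluorophenyl member through a ring carbon. On the right-hand side the group is on C2 as well, now the carbonyl carbon.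

A reaction energy is, for both members, the difference between the separate, relaxed molecules of the two sides, left-hand side subtracted from right-hand side; the reaction energies compared are electronic ones, for the gas phase; the four numbers rest on the structures optimised at B3LYP-D3(BJ)/def2-SVP; lower means more negative or less positive, and a lower member is named only where the two differ by more than 1.0 kcal/mol.

At B3LYP-D3(BJ)/def2-SVP the ethoxy member shows a reaction energy of 15.9 kcal/mol, the 4-fluorophenyl member one of 31.2 kcal/mol: the ethoxy member is lower in reaction energy by 15.3 kcal/mol.

Taken at ωB97M-V/def2-TZVP, the reaction energy is 9.0 kcal/mol in the ethoxy member's case and 23.2 kcal/mol in the 4-fluorophenyl member's; the ethoxy member's reaction energy is the lower of the two, by 14.2 kcal/mol.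

Subtracting the ethoxy member's reaction energy from the 4-fluorophenyl member's gives the energy of a formal exchange: the 4-fluorophenyl member's reaction forwards, the ethoxy member's backwards.

The ethoxy member's reaction energy shifts by -6.9 kcal/mol between B3LYP-D3(BJ)/def2-SVP and ωB97M-V/def2-TZVP; the 4-fluorophenyl member's shifts by -8.0 kcal/mol; that takes the difference from +15.3 kcal/mol to +14.2 kcal/mol: a change of 1.1 kcal/mol.

From 284 reactions of this class 391 pairs were formed and counted: by size, reaction energies shift by 8.0 kcal/mol in the median and differences change by 0.5 kcal/mol; eight in ten differences change by no more than 1.8 kcal/mol; a lower member is named at B3LYP-D3(BJ)/def2-SVP in 231 pairs; at ωB97M-V/def2-TZVP that member stays lower in 204, gives way in none, and the call is too close in 27; this pair is one of the pairs counted for the class.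

In the case of one more pair from this class, take the difference at ωB97M-V/def2-TZVP to be its value at B3LYP-D3(BJ)/def2-SVP: within 1.8 kcal/mol of that value eight times out of ten; of the 231 ranked pairs the ranking survives in 204; one reaction energy alone shifts by 8.0 kcal/mol in the median, at least double the 0.5 kcal/mol of a difference; the counts compare one setting with the other and give no verdict on either level.

The rule, applied to this pair, misses by 1.1 kcal/mol, within the 1.8 kcal/mol allowed; and the ethoxy member keeps the lower reaction energy from B3LYP-D3(BJ)/def2-SVP to ωB97M-V/def2-TZVP.

How often such an estimate holds was counted on some computed cases of the class; for further cases it may hold less often.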